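`C[C:5](C)=[O+:6][O-:1].[NH3:3]`

Which bonds change between the two sides of this step, and what margin does its calculated result carry? Two methyl groups sit on the reacting carbon C5, and three hydrogens sit on the reacting nitrogen N3, as drawn in `C[C:5](C)=[O+:6][O-:1].[NH3:3]>>C[C:5](C)([O:6][OH:1])[NH2:3]`. As drawn, from left to right, this step is an addition of an N-H bond across a carbonyl oxide. The left side holds the carbonyl oxide, in which C5 is double-bonded to O6; O6 bears a formal positive charge and is singly bonded to O1, which bears a formal negative charge. Beside it stands neutral ammonia, with N3 bonded to H3 and two further hydrogens. The right side holds one neutral molecule with no formal charges. The new C5-N3 bond joins the two molecules, and the new O1-H3 bond completes a hydroperoxy group. The N3-H3 bond is lost, and N3 ends as an amino group. C5-O6 drops to a single bond. C5 then carries two methyl groups, the amino group and the hydroperoxy group through O6. Reaction energies are differences between the separate, relaxed molecules of the two sides; all energies are electronic energies in the gas phase; both levels are run on one set of geometries, from B3LYP-D3(BJ)/def2-SVP. The reaction energy of this step is -42.8 kcal/mol at M06-2X/def2-TZVP, -41.2 kcal/mol at ωB97M-V/def2-TZVP; that is a shift of +1.6 kcal/mol. For this class (41 counted steps), the median shift is +0.9 kcal/mol and eight of ten fall between +0.4 kcal/mol and +1.6 kcal/mol; this step is among those counted and lies at the upper end of that span. Given a further step of the class, add 0.9 kcal/mol to its reaction energy at M06-2X/def2-TZVP to estimate the one at ωB97M-V/def2-TZVP, give or take 0.7 kcal/mol (how far that span reaches from its median); it is the shift's spread that the margin measures: how near either level comes to the true value is another matter; the margin, 0.7 kcal/mol, is more than half of the median's 0.9 kcal/mol: the rule tells which way the reaction energy shifts rather than by how much. This step by the rule: -42.8 kcal/mol plus 0.9 kcal/mol comes to -41.9 kcal/mol, where ωB97M-V/def2-TZVP gives -41.2 kcal/mol; the difference, 0.7 kcal/mol, is inside the margin; taken over unchanged, the value at M06-2X/def2-TZVP would lie 1.6 kcal/mol from the one at ωB97M-V/def2-TZVP.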